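The question is which bonds are new and which are gone in the step `C/[CH:5]=[N+:8](/C)[O-:9].CN(C)C(=O)[C:4]#[N:6]>>CN(C)C(=O)[C:4]1=[N:6][C@H:5](C)[N:8](C)[O:9]1`, and what reaction energy belongs to it. A methyl group sits on C5 and another on N8 in `C/[CH:5]=[N+:8](/C)[O-:9]`; N8 bears the formal positive charge and O9 the formal negative charge. In `CN(C)C(=O)[C:4]#[N:6]` the cyano carbon C4 bears the dimethylamide group through its carbonyl carbon, and N6 is the end atom of the triple bond N6-C4. The step drawn here, read from left to right, is a 1,3-dipolar cycloaddition of a nitrone to a cyano group. The product side is the one molecule `CN(C)C(=O)[C:4]1=[N:6][C@H:5](C)[N:8](C)[O:9]1`. Two bonds form: C5-N6 joins the carbon of the nitrone to the nitrogen of the cyano group, and O9-C4 joins the oxygen of the nitrone to the carbon of the cyano group. Nothing is drawn as broken outright: every pair of atoms bonded on the reactant side is still bonded on the product side. What is gone is multiple bonding. C5-N8 drops to a single bond, and N6-C4 drops to a double bond. The product holds a ring of five atoms. The formal charges on N8 and O9 are gone from the drawing. C5 is a stereocentre on the product side, drawn as one configuration. Throughout this class two molecules become one; the level is B3LYP-D3(BJ)/def2-SVP in the gas phase, for geometries and harmonic frequencies too; a reaction energy here is the product side's energy less the reactant side's, taken between the separate, relaxed molecules of the two sides; free energies are for ideal gases at 298.15 K, each species at 1 atm; the entropy term of a correction is minus that temperature times the change of entropy, so a loss of entropy gives it a plus sign. The correction of this step is +16.5 kcal/mol: its reaction energy is -25.4 kcal/mol in electronic energy and -8.9 kcal/mol in free energy. +13.9 kcal/mol is the entropy term by itself: two freely moving molecules have become one, which trades translation and rotation for vibration; beside the entropy term stands +2.6 kcal/mol of zero-point energy and thermal enthalpy. Across all classes, over 30,148 computed steps in which two molecules become one (none larger than 28 non-hydrogen atoms), the corrections have +18.1 kcal/mol as their median, and four in five of them lie from +16.0 kcal/mol to +19.8 kcal/mol; where no class is known, the rule by the count of molecules serves: add 18.1 kcal/mol to the electronic reaction energy and keep a margin of 2.1 kcal/mol. The margin is too narrow for some kinds of joining, though, whose correction is only about 15 kcal/mol. The 69 steps counted for this class have their median correction at +16.5 kcal/mol, and four in five of the corrections lie between +15.8 kcal/mol and +17.2 kcal/mol; this step lies inside that range. On a further step of the class the estimate of the reaction energy in free energy is its electronic reaction energy plus 16.5 kcal/mol, with a margin of 0.7 kcal/mol (how far that range reaches from its median: at least four in five of the counted steps stay within that margin); it is the correction's spread that the margin measures: how accurate the reaction energy is at this level is another matter. For this step the estimate by the count of molecules is -7.3 kcal/mol, the computed value -8.9 kcal/mol: 1.6 kcal/mol away, inside the count's margin of 2.1 kcal/mol. The class's rule on this step: -25.4 kcal/mol plus 16.5 kcal/mol gives -8.9 kcal/mol, which is the computed value to the tenth; the nearer estimate is the class's.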